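How far, and which way, is the barrier of this step corrected, and what margin do I keep on a further step of the same kind?

Let us begin with the groups on the reacting atoms, and read them off the drawing: `C/[C:1](N)=[N:7]/[C:9](O)=[C:4](\C)O>>C[C:1]1(N)[N:7]=[C:9](O)[C:4]1(C)O`. This step is classed by the bonds that change in it: a carbon-carbon bond forms, a carbon-nitrogen single bond becomes a double bond, a carbon-carbon double bond becomes a single bond and a carbon-nitrogen double bond becomes a single bond; the other members are steps that start from one molecule, taken from a public data set and computed anew, that share this pattern. The sorting looks at the changing bonds and at which of them share an atom, at nothing beyond in the molecule; the members hold up to 10 non-hydrogen atoms.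

The reacting atoms lie along one open chain in the order C1, N7, C9, C4. At one end, C1 carries a methyl group and an amino group. N7 carries no group of its own, only its two neighbours in the chain, C1 and C9. C9 carries a hydroxyl group. At the other end, C4 carries a methyl group and a hydroxyl group. C1-N7 and C9-C4 are the two double bonds of the chain, and C9-N7 is the single bond that links them.

The two ends of the chain join: C4-C1 forms. C1-N7 drops to a single bond, C9-C4 drops to a single bond, and C9-N7 rises to a double bond. The product, `C[C:1]1(N)[N:7]=[C:9](O)[C:4]1(C)O`, is a ring of four atoms, and C1 and C4 are now its two saturated carbons, each bearing four single bonds.

One level throughout, B3LYP-D3(BJ)/def2-SVP, gas phase, geometries and harmonic frequencies included; in this class one molecule passes through the saddle point; each barrier is taken from the minimum at the reactant end of the path. The zero-point energy is the vibrational energy left at absolute zero; the saddle point's share less the starting point's is added to the electronic barrier. -0.8 kcal/mol: that is the correction of this step, whose barrier is 43.0 kcal/mol in electronic energy and 42.2 kcal/mol with zero-point energy. -0.9 kcal/mol is the median correction over 190 of the class's steps, and -1.7 kcal/mol to -0.4 kcal/mol holds four in five of them; the step told here lies inside that range. With only the electronic barrier of a further step in hand: take off 0.9 kcal/mol, keep 0.8 kcal/mol as margin; at least four of five counted steps lay inside. The rule's answer for this step is 42.1 kcal/mol, the calculated barrier 42.2 kcal/mol; they part by 0.1 kcal/mol: inside the margin.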